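`CC(C)[C:2]#[N+:7][O-:1].FC(F)(F)[C:9]#[CH:8]>>CC(C)[c:2]1[n:7][o:1][cH:8][c:9]1C(F)(F)F`

`Fc1ccc([C:2]#[N+:7][O-:1])cc1.FC(F)(F)[C:9]#[CH:8]>>Fc1ccc(-[c:2]2[n:7][o:1][cH:8][c:9]2C(F)(F)F)cc1`

As drawn, from left to right, either reaction is a 1,3-dipolar cycloaddition of a nitrile oxide to an alkyne.

The isopropyl member and the 4-fluorophenyl member share one partner, a terminal alkyne whose triple bond joins C8, which carries a hydrogen, to C9, which carries a trifluoromethyl group. They also share the reacting unit of the other partner, a nitrile oxide: C2 is triply bonded to N7, and N7 is singly bonded to O1, with a formal positive charge on N7 and a formal negative charge on O1. In both reactions, two bonds form, C2-C9 and O1-C8, and no bond breaks as drawn. C2-N7 and C9-C8 are triple bonds in the reactants and ring bonds in the products. The one group that differs stands on C2, an atom that gains a bond. In the isopropyl member, this group is a branched chain of three carbons, attached through its central carbon. In the 4-fluorophenyl member, it is a six-membered carbon ring, attached through one ring carbon, with fluorine on the ring carbon opposite. Each product is an isoxazole, a five-membered ring that runs from C2 through N7, O1, C8 and C9 back to C2. The varied group remains on C2, and the trifluoromethyl group remains on C9.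

Both members' barriers are counted from the separated molecules; the level and the medium stay the same throughout: B3LYP-D3(BJ)/def2-SVP, in the gas phase; which barrier is the lower is said only for gaps over 1.0 kcal/mol; one set of geometries, from B3LYP-D3(BJ)/def2-SVP, serves both kinds of energy, and the harmonic frequencies come from there too; the free energies are for 298.15 K, each molecule taken as an ideal gas at 1 atm; the free energy, unlike the electronic energy, counts that two separate molecules give up free motion to reach one saddle point.

The barriers in electronic energy are 4.7 kcal/mol for the isopropyl member and 6.7 kcal/mol for the 4-fluorophenyl member: the two lie 2.0 kcal/mol apart, and the isopropyl member has the lower barrier.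

In free energy, the isopropyl member has a barrier of 17.8 kcal/mol and the 4-fluorophenyl member one of 18.3 kcal/mol, a gap of 0.5 kcal/mol: too close to call.

The isopropyl member's barrier moves by +13.1 kcal/mol from electronic energy to free energy, the 4-fluorophenyl member's by +11.6 kcal/mol; with its sign, as the 4-fluorophenyl member's barrier less the isopropyl member's, the gap reads +2.0 kcal/mol and then +0.5 kcal/mol: a move of 1.5 kcal/mol.

For the 182 pairs counted in this class, which 139 reactions make up, by size, the median move is 12.2 kcal/mol for a barrier and 0.6 kcal/mol for a gap, and eight gaps of ten move by 1.2 kcal/mol or less; the order that is called in electronic energy, in 99 pairs, stands in free energy in 81, is turned round in 1 and is too close to call in 17; the count takes in this pair too.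

When a further pair of the class is taken up, the gap in electronic energy carries over to free energy as it is, within 1.2 kcal/mol in eight cases of ten; the barriers themselves move at least twice as far: 12.2 kcal/mol in the median against 0.6 kcal/mol; the 1.2 kcal/mol comes from the spread of the gaps' moves and says nothing of the error of the harmonic treatment.

The gap of this pair moves by 1.5 kcal/mol, which lies beyond the 1.2 kcal/mol that covers eight cases of ten; the order of the two is called in electronic energy and too close to call in free energy.

How often such an estimate holds was counted on some computed cases of the class; for further cases it may hold less often.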